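Here is the step on the board: `c1(/C=C\c2cc(c(N(C(C)=O)C[CH:6]=[CH2:3])[c:8]c2)[N+](=O)[O-])cc2c(cc1)[n+]([O-])on2>>[CH2:3]1[CH:6]CN(c2[c:8]1cc(cc2[N+]([O-])=O)/C=C\c1ccc2c(no[n+]2[O-])c1)C(C)=O`

C3-C8 has to form, and it is the one new bond in the drawing; no bond breaks as drawn. C3-C6 is a double bond on the left and drops to a single bond on the right. In kind, the step is a closure of a six-membered ring by an aryl radical onto an allyl group.

Which groups sit on or next to these atoms? C8 is the radical carbon of the benzene ring. One of its ring neighbours bears a nitrogen, and that nitrogen carries an acetyl group and the allyl group. In the allyl group, C6 is the inner alkene carbon and C3 is the terminal one. The nitro group stands on the next ring carbon beyond the nitrogen-bearing one. In the product, C6 is the radical centre.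

What do you have to ask now? How far apart are C3 and C8 at the saddle point, and how much does the double bond stretch? In the reactant, the computation finds a C3-C6 length of 1.32 Å at the path's reactant end. The optimised saddle point has C3-C8 measuring 2.34 Å at the saddle, alongside a C3-C6 distance of 1.35 Å at the transition state. In the product, the new ring has C3-C8 at 1.51 Å at the path's end, with C3-C6 of length 1.49 Å at the product end of the path.

So how large is the barrier? Now for the energies: counting starts at the minimum on the reactant side, in gas-phase electronic energy. OrbMol v2 (a neural network potential) yielded both energies and geometries. For this step the computation returns a 3.5 kcal/mol barrier. And where does the step finish? The closure comes out with a -39.6 kcal/mol reaction energy, from one end of the path to the other. The path was traced from a single starting conformer. The potential was built to copy ωB97M-V in def2-TZVPD.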